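How much of the new ring bond exists at the top of the path in `C/[N:9]=[CH:4]/[CH-:6][N+:1]#[C:3]C1OCCO1>>C[n:9]1[cH:4][cH:6][n:1][c:3]1C1OCCO1`?

As drawn, from left to right, this step is a ring closure of a C-imidoyl nitrile ylide to an imidazole.

Reading the left side along the chain: a methyl group sits on N9, N9 is double-bonded to C4, C4 is singly bonded to C6, and C6 carries one hydrogen and the formal negative charge. C6 is joined to N1, which has the formal positive charge, and N1 is triple-bonded to C3. C3 carries a ring substituent. That substituent is a five-membered ring holding two oxygen atoms, and it comes through unchanged on the right.

As drawn, one bond forms, C3-N9, and no bond breaks. The two ends of the chain meet, so a ring closes. The rest is redistribution: in one drawing of the imidazole, C4-N9 drops to a single bond, C6-C4 rises to a double bond, and C3-N1 goes from triple to double. The methyl group is bonded to N9 and the ring substituent to C3, so both groups stand on the atoms that have to meet.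

Open questions for later me. How long is C3-N9 at the saddle point? How far have the bond orders moved there? Do the charges on C3 and N9 shift on the way up? How high is the climb, and where does the step end?

Length first. The optimised saddle point has C3-N9 at 2.52 Å at the transition state, and the ring in the product has C3-N9 at 1.37 Å at the product end of the path.

Now bond orders and charges: the charges are IAO charges and the bond orders are of Wiberg's kind, in the IAO basis, at B3LYP-D3(BJ)/def2-SVP. The saddle point shows a bond order of 0.22 for C3-N9 at the transition state. C3-N9 has covered 12% of the way to its product bond order. The three bonds that reorganise show a bond order of 1.19 for C6-C4, a bond order of 2.04 for C3-N1 and a bond order of 1.73 for C4-N9. The transition state is early.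

On the charges, C3 has a charge of -0.03 e on C3 at the reactant end of the path and a charge of 0.04 e on C3 at the transition state. N9 has a charge of -0.31 e on N9 at the reactant end of the path and a charge of -0.30 e on N9 at the transition state.

Then the energy. Here the level is ωB97M-V/def2-TZVP//B3LYP-D3(BJ)/def2-SVP in the gas phase, energies are told in electronic energy and a barrier is measured from the minimum at the reactant end of the path, save where something else is named. The climb comes out as a barrier of 2.8 kcal/mol at ωB97M-V/def2-TZVP//B3LYP-D3(BJ)/def2-SVP in the gas phase, in electronic energy, above the minimum at the reactant end of the path. The step ends with a -67.5 kcal/mol reaction energy at ωB97M-V/def2-TZVP//B3LYP-D3(BJ)/def2-SVP in the gas phase, in electronic energy, between the minima at the two ends of the path.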